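`Cc1oc[cH:9][n:2]1`

Bonds to deal with: N2-H9 has to be made, C9-H9 has to be broken, in the step drawn as `Cc1oc[cH:9][n:2]1>>Cc1[o+]c[c-:9][nH:2]1`. A class here gathers steps in which the same bonds change; in this step a hydrogen-nitrogen bond forms and a carbon-hydrogen bond breaks; its fellow members are steps that start from one molecule, from two public data sets, recomputed here. The class takes in which changing bonds share an atom and leaves out all else in a structure; in size the members go up to 9 non-hydrogen atoms.

The reactant is an oxazole, a five-membered ring of three carbons, one nitrogen and one oxygen. The nitrogen is N2, and as drawn it carries no hydrogen; its two ring neighbours are C9 and the carbon bearing the methyl group. That methyl-bearing carbon also links to the ring oxygen. C9 holds H9 and is bonded to N2 on one side and, on the other, to the remaining ring carbon, which has its own hydrogen and closes the ring at the oxygen. N2 and C9 are directly bonded, so H9 passes between neighbouring ring atoms, a shift across one bond of the ring. New in the product is N2-H9, with N2 now bearing the former H9. C9 is left with no hydrogen and a formal negative charge, and the ring oxygen carries a formal positive charge.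

On geometries from B3LYP-D3(BJ)/def2-SVP throughout: electronic energies in the gas phase, with barriers from the minimum at the reactant end of the path. This step's barrier is 90.1 kcal/mol at B3LYP-D3(BJ)/def2-SVP and 90.0 kcal/mol at ωB97M-V/def2-TZVP: it moves by -0.1 kcal/mol. Eight of ten of the 223 steps of its class computed alike show a move between -2.2 kcal/mol and +1.9 kcal/mol, with a median of -0.8 kcal/mol: this step lies inside that span. A median move of -0.8 kcal/mol is less than the scatter around it: the allowance counts for more than the median; for a next step computed alike expect the barrier at ωB97M-V/def2-TZVP within 2.7 kcal/mol of its barrier at B3LYP-D3(BJ)/def2-SVP plus the class's median: the sum lay that near in eight of ten or more of the steps counted. This step's own two misses: 0.1 kcal/mol with nothing added, 0.7 kcal/mol with the median added (89.3 kcal/mol against 90.0 kcal/mol); the second is within the allowance; on this step the median added makes the miss larger, not smaller. This step is itself among the 223 steps counted.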